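This case begins at the reactant end of the path, with two molecules. The reaction as drawn, with labels on the reacting atoms, is `Cl[C:4]#[N+:6][N-:9]c1ccccc1.c1cc([C:1]#[CH:8])co1>>Cl[c:4]1[n:6][n:9](-c2ccccc2)[c:1](-c2ccoc2)[cH:8]1`. The step drawn here, read from left to right, is a 1,3-dipolar cycloaddition of a nitrile imine to an alkyne.

In the left-hand molecule, C4 carries the chlorine atom and is drawn with a triple bond to N6, which bears the formal positive charge. N6 is joined to N9, which bears the formal negative charge and the phenyl group. In the right-hand molecule, C1 and C8 are joined by a triple bond; C8 is the terminal carbon and carries a hydrogen, while C1 carries the five-membered oxygen ring.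

The drawing of the product contains a new five-membered ring. Going round it, the atoms run C4, N6, N9, C1, C8 and back to C4. The chlorine atom stays on C4, the phenyl group on N9 and the oxygen ring on C1. Two new bonds form, C4-C8 and N9-C1. C4-N6 and C8-C1, drawn as triple bonds in the reactants, are ring bonds in the product. The structures leave open where the transition state lies on the path and how the two new bonds divide the change between them; both are matters for the calculation.

Here the level is B3LYP-D3(BJ)/def2-SVP in the gas phase and the energies are given in electronic energy, unless something else is named; a barrier is counted from the complex of the two partners. Also, by bond order is meant the Wiberg bond order in the IAO basis.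

The atoms to watch on the path are C4 with C8 and N9 with C1. In the calculation, 1% of the way along the stretch of the path in which the bonds change the electronic energy at B3LYP-D3(BJ)/def2-SVP in the gas phase lies 5.2 kcal/mol above the complex of the two partners; C4-C8 measures 2.56 Å (bond order 0.10), N9-C1 measures 2.88 Å (0.05).

Where does the transition state lie? The transition state lies at 13% of the stretch of the path in which the bonds change. The computed saddle point carries a barrier above the complex of the two partners, in electronic energy at B3LYP-D3(BJ)/def2-SVP in the gas phase that comes to 6.0 kcal/mol. Beside it stands a barrier above the complex of the two partners, in electronic energy at ωB97M-V/def2-TZVP//B3LYP-D3(BJ)/def2-SVP in the gas phase that comes to 9.4 kcal/mol.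

Do C4-C8 and N9-C1 change together, or one after the other? Along the path N9-C1 lags behind C4-C8. In numbers, C4-C8 is half changed at 37% of the stretch of the path in which the bonds change, and N9-C1 is half changed at 66% of that stretch. Seen whole, the path runs in one stage.

Turn again to C4, C8, N9 and C1: 76% of the way along the stretch of the path in which the bonds change the electronic energy at B3LYP-D3(BJ)/def2-SVP in the gas phase lies 52.7 kcal/mol below the complex of the two partners; C4-C8 measures 1.49 Å (bond order 1.12), N9-C1 measures 1.85 Å (0.79). The point at 76% of that stretch is not the path's end: its energy stands 50.9 kcal/mol above the minimum at the product end of the path. For the step as drawn, the calculation finds a reaction energy between the minima at the two ends of the path, in electronic energy at B3LYP-D3(BJ)/def2-SVP in the gas phase that comes to -103.6 kcal/mol.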